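`CNC(=O)/[C:5](=[CH:6]\COC[CH:3]=[CH2:1])[CH:2]=[CH2:7]`

Notes to self, tethered amide case. Start with the left side of the drawing. C5 carries the methylamide group through its carbonyl carbon, is double-bonded to C6 and single-bonded to C2. C2 is double-bonded to C7, a terminal methylene carbon. C6 holds one hydrogen and a methylene group; from that methylene the chain runs through the ether oxygen and a second methylene to C3, and C3 is double-bonded to C1, the other terminal methylene carbon. So C6 and C3 are joined by a three-atom link, and the amide sits on the carbon next to C6. The whole step as drawn: `CNC(=O)/[C:5](=[CH:6]\COC[CH:3]=[CH2:1])[CH:2]=[CH2:7]>>CNC(=O)[C:5]1=[CH:2][CH2:7][CH2:1][C@@H:3]2COC[C@H:6]21`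

As drawn, from left to right, this step is an intramolecular Diels-Alder reaction.

Reading the two sides against each other: C6-C3 forms, and C7-C1 forms. C3-C1 drops to a single bond, C2-C7 drops to a single bond, C6-C5 drops to a single bond, and C5-C2 rises to a double bond. The drawn product has a five-membered ring holding the ether oxygen, fused to a six-membered all-carbon ring. C3 and C6 are the two fusion carbons, C7 and C1 are now ring methylenes, and the amide stays on C5, at the one ring double bond, C5-C2. The amide and the ether link are drawn alike on both sides.

Things to pin down: the place of the transition state on the path, the height of the climb, and the energy of the whole step. Here the level is B3LYP-D3(BJ)/def2-SVP in the gas phase, energies are told in electronic energy and a barrier is measured from the minimum at the reactant end of the path, save where something else is named. Bond orders are Wiberg bond orders in the IAO basis.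

The atoms to watch along the path are C6 and C3 on one side, C7 and C1 on the other. The point at 3% of the stretch of the path in which the bonds change has an electronic energy at B3LYP-D3(BJ)/def2-SVP in the gas phase of 8.4 kcal/mol above the minimum at the reactant end of the path, with 2.57 Å for C6-C3 (bond order 0.06), 2.89 Å for C7-C1 (0.05).

Where does the transition state lie? The transition state lies at 46% of the stretch of the path in which the bonds change.

How high does it stand? The calculation finds a barrier that comes to 15.4 kcal/mol in electronic energy above the minimum at the reactant end of the path at B3LYP-D3(BJ)/def2-SVP in the gas phase. Right beside that stands a barrier that comes to 20.2 kcal/mol in electronic energy above the minimum at the reactant end of the path at ωB97M-V/def2-TZVP//B3LYP-D3(BJ)/def2-SVP in the gas phase.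

How far have the bond changes come at that point? Judged by how far the bond changes have come at the transition state, 33% on average (under 40% early, over 60% late), the transition state is early; the per cent of the stretch says where it lies on the way, which is another measure. The ring fusion at this saddle point is trans. The path has a single stage.

Same four atoms once more: C6, C3, C7 and C1. The point at 97% of the stretch of the path in which the bonds change has an electronic energy at B3LYP-D3(BJ)/def2-SVP in the gas phase of 26.5 kcal/mol below the minimum at the reactant end of the path, with 1.61 Å for C6-C3 (bond order 0.92), 1.73 Å for C7-C1 (0.94). At 97% of that stretch the path is not yet at its end: the energy there lies 14.7 kcal/mol above the minimum at the product end of the path. The step carries a reaction energy of -41.2 kcal/mol in electronic energy between the minima at the two ends of the path at B3LYP-D3(BJ)/def2-SVP in the gas phase.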